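`O=[C:7]([N:9]=[N+:1]=[N-:5])[CH2:8]C1OCCO1`

The carbonyl carbon C7 carries the azide group, attached through N9, and the methylene carbon C8, which in turn is bonded to a ring carbon: `O=[C:7]([N:9]=[N+:1]=[N-:5])[CH2:8]C1OCCO1>>[N:5]#[N:1].O=[C:7]=[N:9][CH2:8]C1OCCO1`. As drawn, from left to right, this step is a Curtius rearrangement.

On the left stands one molecule, the acyl azide `[N-:5]=[N+:1]=[N:9][C:7](=O)[CH2:8]C1OCCO1`. Its azide chain runs from N9 through N1 to N5, with a formal positive charge on N1 and a formal negative charge on N5. The ring at the other end of the molecule is five-membered: one carbon flanked by two oxygen atoms, and those oxygen atoms linked by two methylene groups. On the right stand two molecules, dinitrogen, `[N:5]#[N:1]`, and the isocyanate `O=[C:7]=[N:9][CH2:8]C1OCCO1`, both drawn free of formal charges. Two of the three nitrogen atoms of the azide chain, N1 and N5, make up the dinitrogen, with a triple bond between them where the azide has a double bond. The third, N9, stands in the isocyanate, bonded to C7 and C8. There C7 lies between its oxygen and N9, with a double bond to each. Two bonds break, C8-C7 and N9-N1. The new bond is C8-N9: C8 passes from C7 to N9. C7-N9 rises to a double bond.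

Only the level of the energy changes: the geometries are those of B3LYP-D3(BJ)/def2-SVP; a reaction energy is the difference between the separate, relaxed molecules of the two sides; all energies are electronic energies in the gas phase. This step's reaction energy is -45.8 kcal/mol at B3LYP-D3(BJ)/def2-SVP and -50.7 kcal/mol at B3LYP-D3(BJ)/def2-TZVP, a shift of -4.9 kcal/mol. For this class (224 counted steps), shifts run from -5.4 kcal/mol to -4.5 kcal/mol in eight cases of ten, with a median of -4.8 kcal/mol; this step, one of those counted, lies inside that span. Given a further step of the class, its reaction energy at B3LYP-D3(BJ)/def2-SVP less 4.8 kcal/mol stands for the one at B3LYP-D3(BJ)/def2-TZVP, allowing 0.6 kcal/mol (how far the span above reaches from its median); it is the shift's spread that the margin measures: how near either level comes to the true value is another matter. For this step the rule yields -45.8 kcal/mol less 4.8 kcal/mol, that is -50.6 kcal/mol, where B3LYP-D3(BJ)/def2-TZVP gives -50.7 kcal/mol; the difference, 0.1 kcal/mol, is inside the margin.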